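What can be read off the drawing before any number is asked for? The reactant is `[H]/N=C(\CC)C(=O)N(C)C`, with labels `[H]/N=[C:3](/[C:8](N(C)C)=[O:2])[CH2:6][CH3:5]`. C3 is the imine carbon. It carries an ethyl group, C6 and then C5, and H5 is one of the hydrogens on C5. The other substituent on C3 is the amide carbon C8, which bears the oxygen O2 and a dimethylamino group. The products are `C=C` and `CN(C)C(O)=C=N`.

Which bonds have to change? O2-H5 forms, C5-H5 breaks and C6-C3 breaks. C6-C5 rises to a double bond, C8-C3 rises to a double bond, and C8-O2 drops to a single bond. The reacting atoms H5, C5, C6, C3, C8 and O2 form a ring of six atoms at the transition state.

What would one say of that ring from the structures alone? The forecaster reasoned that the carbon-carbon single bond to the ethyl group would have to be loosened substantially before the alkene could take shape. It therefore expected that bond to be stretched a good deal beyond its reactant length, while it expected the carbon-hydrogen bond to be only moderately elongated. The forecaster concluded that C6-C3 would be further along than C5-H5 in bond-order terms. On the energy, the forecaster judged the cumulated product and its enol to be unfavourable beside the amide, with only the new alkene pi bond expected as compensation. It expected a barrier of the kind usual for pericyclic hydrogen shifts that also cleave a carbon-carbon bond.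

How long are the three bonds at the saddle point? The calculation gives O2-H5 at 1.08 Å and C5-H5 at 1.60 Å and C6-C3 at 2.21 Å at the transition state. On the breaking bond to hydrogen: the forecast of 1.38 Å for C5-H5 is 0.22 Å shorter than the calculated value. On the breaking carbon-carbon bond: the forecast of 2.05 Å for C6-C3 is 0.16 Å shorter than the calculated value.

Lengths of unlike bonds say nothing side by side, so what scale is needed? A word on definitions: the charges are IAO charges and the bond orders are of Wiberg's kind, in the IAO basis, at B3LYP-D3(BJ)/def2-SVP on the data set's geometries. On that scale, C5-H5 has made 74% of its change in bond order at the transition state, and O2-H5 has made 70% of its change in bond order. For the two bonds to H5 the calculation finds that at the transition state, C5-H5 and O2-H5 are about equally far along. For the carbon-carbon bond, C6-C3 has made 65% of its change in bond order at the transition state. On the two breaking bonds: the blind forecast that C6-C3 would be further along than C5-H5 at the transition state has the numbers leaning against it: they put C5-H5 ahead, though not by enough on every measure for a firm call. Where does the saddle point stand between the two sides? The calculation finds that the three forming and breaking bonds have made 69% of their change in bond order on average at the transition state, and the saddle point is late.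

Do the other ring bonds show the change as well? The calculation gives a bond order of 1.52 for C6-C5 at the transition state, a bond order of 1.30 for C8-C3 and a bond order of 1.18 for C8-O2.

Only now the energies, and what has to be known about them beforehand? The convention is this: barriers are counted from the reactant as the data set optimised it on its own; unless something else is named they are given in electronic energy, in the gas phase, at B3LYP-D3/TZVP. The RGD1 data set reports no path followed from this saddle point at a DFT level; it assigned the saddle point to this reaction with a trained classifier; the energies, at B3LYP-D3/TZVP, are the set's own, and the bond orders and charges are ours, at B3LYP-D3(BJ)/def2-SVP on the set's geometries. How high is the climb? The calculation gives a 77.2 kcal/mol barrier in electronic energy at B3LYP-D3/TZVP in the gas phase (above the reactant as the data set optimised it on its own). On the barrier: the blind forecast of 52.0 kcal/mol for the barrier in electronic energy at B3LYP-D3/TZVP in the gas phase (above the reactant as the data set optimised it on its own) lies 25.2 kcal/mol under the calculated value. How do the two sides compare? The calculation gives a reaction energy in electronic energy at B3LYP-D3/TZVP in the gas phase (between the molecules of the two sides, each as the data set optimised it on its own) that comes to 69.2 kcal/mol. What remains for the way back? The calculation gives a reverse barrier of 8.0 kcal/mol in electronic energy at B3LYP-D3/TZVP in the gas phase (above the separate products, each as the data set optimised it on its own).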